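`O=c1o[cH:8][cH:2][cH:6][cH:3]1.COC(=O)[C:4](SC)=[CH2:7]`

Which bonds have to be made and broken at C3, C7, C8 and C4 in `O=c1o[cH:8][cH:2][cH:6][cH:3]1.COC(=O)[C:4](SC)=[CH2:7]>>COC(=O)[C@@:4]1(SC)[C@@H:8]2OC(=O)[C@@H:3]([CH:6]=[CH:2]2)[CH2:7]1`?

As drawn, from left to right, this step is a Diels-Alder reaction of a 2-pyrone with an alkene.

Two bonds form, C3-C7 and C8-C4, and each joins a carbon of one molecule to a carbon of the other. The bonds that are gone are double bonds: C7-C4 drops to a single bond, and in the pyrone C3-C6 and C2-C8 each drop to a single bond. C6-C2 rises to a double bond.

Take the molecules one at a time. The pyrone `O=c1[cH:3][cH:6][cH:2][cH:8]o1` is a six-membered ring of five carbons and one oxygen, with a carbonyl group on a carbon beside that oxygen. Its reacting ends are C8 and C3. C8 carries one hydrogen and is bonded to the ring oxygen, and C3 carries one hydrogen and is bonded to the carbonyl carbon. C2 and C6 link C8 to C3 along the other side of the ring.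

The alkene `[CH2:7]=[C:4](SC)C(=O)OC` has C7 as its methylene end. C4 carries a methyl ester group and a methylthio group, and it bears no hydrogen.

The product `COC(=O)[C@:4]1(SC)[CH2:7][C@@H:3]2[CH:6]=[CH:2][C@H:8]1OC2=O` is a bridged bicycle with C3 and C8 as its bridgeheads. Three bridges join them: C7 and C4, C6 and C2, and the carbonyl carbon with the ring oxygen. C4 is bonded to C7, C8, the ester carbon and the sulfur, and C7 is a methylene group between C4 and C3. The drawn product has defined stereocentres at C3, C4 and C8.

Both levels are run on one set of geometries, from B3LYP-D3(BJ)/def2-SVP; electronic energies in the gas phase are used throughout; a reaction energy is the difference between the separate, relaxed molecules of the two sides. This step's reaction energy is -13.0 kcal/mol at B3LYP/def2-SVP and -24.5 kcal/mol at B3LYP-D3(BJ)/def2-SVP, a shift of -11.5 kcal/mol. For this class (317 counted steps), the same change of level shifts the reaction energy by -10.4 kcal/mol in the median, by -12.2 kcal/mol to -8.8 kcal/mol in eight of ten; this step, one of those counted, lies inside that span. For a further step in this class, the reaction energy at B3LYP-D3(BJ)/def2-SVP is estimated as the one at B3LYP/def2-SVP less 10.4 kcal/mol, give or take 1.8 kcal/mol (how far the span above reaches from its median); the margin is on the shift between the two levels alone, not on how accurate either level is. Worked on this step, -13.0 kcal/mol less 10.4 kcal/mol makes -23.4 kcal/mol; the value computed at B3LYP-D3(BJ)/def2-SVP is -24.5 kcal/mol; the difference, 1.1 kcal/mol, is inside the margin.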